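`C/[CH:8]=[C:2](/C)[CH2:9][CH2:6][NH2:4]`

The ring of six reacting atoms at the saddle point runs through H4, N4, C6, C9, C2 and C8 in the step `C/[CH:8]=[C:2](/C)[CH2:9][CH2:6][NH2:4]>>C[CH2:8][C:2](C)=[CH2:9].[NH:4]=[CH2:6]`. A carbon-hydrogen bond forms, a carbon-carbon bond breaks, a hydrogen-nitrogen bond breaks, a carbon-carbon single bond becomes a double bond, a carbon-nitrogen single bond becomes a double bond and a carbon-carbon double bond becomes a single bond: this pattern the step shares with the other members of its class, steps that start from one molecule, all from two public data sets, all recomputed at one level. In the steps of one class the same bonds change and the same ones share an atom; the members have at most 10 non-hydrogen atoms. The reactant `C/[CH:8]=[C:2](/C)[CH2:9][CH2:6][NH2:4]` is a primary amine that also holds a carbon-carbon double bond between C2 and C8. Two methylene carbons, C9 and C6, link the alkene carbon C2 to the nitrogen N4. N4 bears two hydrogens, one of them H4. C2 bears a methyl group, and C8 bears a methyl group and one hydrogen. In this one molecule, C8-H4 forms and N4-H4 breaks, which carries H4 from the nitrogen to the alkene carbon C8. C9-C6 breaks, and the chain comes apart into two fragments. C6-N4 rises to a double bond. C9-C2 rises to a double bond, and C2-C8 drops to a single bond. One product, `[CH2:6]=[NH:4]`, is an imine in which N4 now bears one hydrogen and C6 two. The other product, `[CH2:9]=[C:2](C)[CH2:8]C`, is an alkene with a methylene end at C9, and C8 now bears two hydrogens, the former H4 among them. The two barriers are taken from the minimum at the reactant end of the path; one level serves throughout, B3LYP-D3(BJ)/def2-SVP in the gas phase, for geometries and harmonic frequencies too; in this class one molecule passes through the saddle point. Zero-point energy is what a molecule's vibrations keep at absolute zero; a barrier takes in its change from starting point to saddle point. -4.9 kcal/mol: that is the correction of this step, whose barrier is 47.8 kcal/mol in electronic energy and 42.9 kcal/mol with zero-point energy. Among 44 steps of this class the correction runs from -5.4 kcal/mol to -3.5 kcal/mol in four cases of five, with -4.6 kcal/mol as its median; the step told here lies inside that range. A margin of 1.1 kcal/mol around the electronic barrier less 4.6 kcal/mol took in at least four in five of these steps: keep it for a further step. Checked on this step itself: 43.2 kcal/mol from the rule, 42.9 kcal/mol from the calculation, a distance of 0.3 kcal/mol, inside the margin.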